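In `CS(=O)(=O)[N:7]=[N+:2]=[N-:3].CN(C)C(=O)[C:6]#[CH:9]>>CN(C)C(=O)[c:6]1[n:7](S(C)(=O)=O)[n:2][n:3][cH:9]1` two bonds have to be made, N7-C6 and N3-C9, and the drawing marks none as broken. N7 is the azide nitrogen that carries the methylsulfonyl group, and N3 is the terminal nitrogen of the azide, with N2 between them. C6 is the alkyne carbon that bears the dimethylamide group, and C9 is the alkyne carbon that bears hydrogen. C6-C9 is drawn triple in `C#CC(=O)N(C)C` and stands in the ring of `CN(C)C(=O)[c:6]1[cH:9][n:3][n:2][n:7]1S(C)(=O)=O`, and N2-N3 stands in that ring as well. The ring of the product has five members, three nitrogen atoms and two carbon atoms. As drawn, from left to right, this step is a 1,3-dipolar cycloaddition of an azide to an alkyne.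

Where do the structures come from? The saddle point and the minima on both sides were optimised at B3LYP-D3(BJ)/def2-SVP in the gas phase, and each further level here is a single point on those structures. That leaves two questions open. How high is the barrier at the level of the geometries, and how far does the number differ at the other levels?

Start with the level of the geometries. Unless something else is named, an energy here is an electronic energy at B3LYP-D3(BJ)/def2-SVP in the gas phase and a barrier is counted from the separated molecules. For this step the calculation gives a 5.7 kcal/mol barrier in electronic energy above the separated molecules at B3LYP-D3(BJ)/def2-SVP in the gas phase. For the two sides of the step, the computed figure is a -70.4 kcal/mol reaction energy in electronic energy between the separate, relaxed molecules of the two sides at B3LYP-D3(BJ)/def2-SVP in the gas phase.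

What comes of exchanging the basis set alone? A single point on the same structures yields a 5.4 kcal/mol barrier in electronic energy above the separated molecules at B3LYP-D3(BJ)/6-31G(d)//B3LYP-D3(BJ)/def2-SVP in the gas phase. The two sides stand at a -70.3 kcal/mol reaction energy in electronic energy between the separate, relaxed molecules of the two sides at B3LYP-D3(BJ)/6-31G(d)//B3LYP-D3(BJ)/def2-SVP in the gas phase. With B3LYP-D3(BJ)/def2-SVP as the reference, B3LYP-D3(BJ)/6-31G(d)//B3LYP-D3(BJ)/def2-SVP moves the barrier, counted from the separated molecules, by no more than 0.3 kcal/mol, in electronic energy in the gas phase: the two values count as about the same.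

What comes of exchanging functional and basis set at once? Again a single point on the same structures yields a 13.2 kcal/mol barrier in electronic energy above the separated molecules at ωB97X-D/6-311+G(d,p)//B3LYP-D3(BJ)/def2-SVP in the gas phase. For the two sides there is a -69.7 kcal/mol reaction energy in electronic energy between the separate, relaxed molecules of the two sides at ωB97X-D/6-311+G(d,p)//B3LYP-D3(BJ)/def2-SVP in the gas phase. With B3LYP-D3(BJ)/def2-SVP as the reference, ωB97X-D/6-311+G(d,p)//B3LYP-D3(BJ)/def2-SVP gives a barrier, counted from the separated molecules, that is 7.5 kcal/mol higher, in electronic energy in the gas phase.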